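The bonds at stake in `O=[C:8]=[CH:6]F.N#Cc1cccc([CH:1]=[O:2])c1>>N#Cc1cccc([C@@H:1]2[C@@H:6](F)[C:8](=O)[O:2]2)c1` are C6-C1, C8-O2, C6-C8 and C1-O2. As drawn, from left to right, this step is a [2+2] cycloaddition of a ketene with a carbonyl compound to a beta-lactone.

Notes to self, one molecule at a time. The left-hand molecule is fluoroketene: an oxygen doubly bonded to C8, C8 doubly bonded to C6, and C6 carrying one fluorine and one hydrogen. C8 has its two double bonds and nothing else. The right-hand molecule is a benzaldehyde with a cyano group on the benzene ring, meta to the aldehyde. Its reacting part is the aldehyde itself: C1 carries one hydrogen and the ring, and is doubly bonded to O2.

Four atoms take part, two from each molecule: C6 and C8 from the ketene, C1 and O2 from the aldehyde. The fluorine, the cyano group and the benzene ring are only passengers here, as none of their bonds changes. The ketene oxygen also stays doubly bonded to C8 on both sides of the arrow.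

Now the changes. C6-C1 forms, a new carbon-carbon bond from the fluorine-bearing ketene carbon to the aldehyde carbon. C8-O2 forms, a new carbon-oxygen bond from the central ketene carbon to the aldehyde oxygen. C6-C8 drops to a single bond. C1-O2 drops to a single bond. Neither of these last two breaks, so each pair of atoms stays joined.

New in the product is a four-membered ring of C1, C6, C8 and O2. C1 now bears its hydrogen and the cyanophenyl group, C6 its hydrogen and fluorine, and C8 the doubly bonded oxygen. C1 and C6 are now stereocentres, each with a defined configuration as drawn.

Both barriers count from the separated molecules, at B3LYP-D3(BJ)/def2-SVP, with geometries and harmonic frequencies of that level, as ideal gases at 298.15 K and 1 atm each; in this class two molecules meet at the saddle point. A Gibbs free energy of activation adds to the electronic barrier the changes in zero-point energy, thermal enthalpy and, times minus the temperature, entropy. In electronic energy 6.3 kcal/mol, in free energy 19.7 kcal/mol: this reaction's correction comes to +13.4 kcal/mol. The entropy term alone comes to +12.5 kcal/mol: at the saddle point two molecules move as one unit, and free motion has turned into vibration. 380 reactions of the class are counted: their median correction is +14.2 kcal/mol, and four of five run from +13.6 kcal/mol to +15.1 kcal/mol; here it lies under that range. What to try on a further reaction of the class: add 14.2 kcal/mol, allow a margin of 0.9 kcal/mol; at least four cases in five stayed inside that. 6.3 kcal/mol plus 14.2 kcal/mol makes 20.5 kcal/mol; computed: 19.7 kcal/mol; the gap, 0.8 kcal/mol, lies inside the margin; the margin is the longer of that range's two sides from the median, so a reaction beyond the end nearer the median can still lie inside it.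

How often such an estimate holds was counted on some computed cases of the class; for further cases it may hold less often.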